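Here is the step I have to think through: `C[N+:6](=[CH2:2])[N-:9]C(=O)C(F)(F)F.C[C:4]#[C:7]CC#N>>C[N:6]1[CH2:2][C:4](C)=[C:7](CC#N)[N:9]1C(=O)C(F)(F)F`.

Two bonds have to be made: C2-C4 and N9-C7. Nothing is broken outright. C2-N6 drops to a single bond. C4-C7 is triple on the left and drops to a double bond.

Now I read the left side atom by atom. C2 is a methylene carbon, double-bonded to N6. N6 carries a methyl group and the formal plus charge. N9 is bonded to N6, carries the formal minus charge and bears the trifluoroacetyl group. In the other molecule, C4 carries a methyl group. C7 carries a methylene group that leads on to the cyano group. I join the ends: C2 goes to C4, and N9 goes to C7. The two nitrogens stay bonded to each other, so the product holds a five-membered ring of N6, C2, C4, C7 and N9.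

The step drawn here, read from left to right, is a 1,3-dipolar cycloaddition of an azomethine imine to an alkyne.

Next, I fix where the structures come from. The saddle point and the minima on both sides were optimised at B3LYP-D3(BJ)/def2-SVP, in gas phase. Every other level I use is a single point on those geometries.

Two questions are open. How high is the barrier at each level? How far does each level stand from the geometry's own?

For the numbers, unless the sentence names something else, read every energy as electronic energy at B3LYP-D3(BJ)/def2-SVP in the gas phase and every barrier as measured from the separated molecules.

I start at the geometry's own level. The calculation finds an 8.9 kcal/mol barrier above the separated molecules, in electronic energy at B3LYP-D3(BJ)/def2-SVP in the gas phase. For the step as a whole, from the open molecules to the ring, I note a -61.5 kcal/mol reaction energy between the separate, relaxed molecules of the two sides, in electronic energy at B3LYP-D3(BJ)/def2-SVP in the gas phase.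

I change one thing now, the basis set. On those same geometries I get an 8.2 kcal/mol barrier above the separated molecules, in electronic energy at B3LYP-D3(BJ)/6-31G(d)//B3LYP-D3(BJ)/def2-SVP in the gas phase. The two sides of the step stand at a -61.7 kcal/mol reaction energy between the separate, relaxed molecules of the two sides, in electronic energy at B3LYP-D3(BJ)/6-31G(d)//B3LYP-D3(BJ)/def2-SVP in the gas phase. In electronic energy in the gas phase, the change from B3LYP-D3(BJ)/def2-SVP to B3LYP-D3(BJ)/6-31G(d)//B3LYP-D3(BJ)/def2-SVP moves the barrier, counted from the separated molecules, by 0.7 kcal/mol: the two values count as about the same.

Now I change functional and basis set at once. What is the barrier here? On the same geometries I read a 12.8 kcal/mol barrier above the separated molecules, in electronic energy at PBE0-D3(BJ)/def2-TZVP//B3LYP-D3(BJ)/def2-SVP in the gas phase. And the whole step? I write down a -62.2 kcal/mol reaction energy between the separate, relaxed molecules of the two sides, in electronic energy at PBE0-D3(BJ)/def2-TZVP//B3LYP-D3(BJ)/def2-SVP in the gas phase. In electronic energy in the gas phase, the change from B3LYP-D3(BJ)/def2-SVP to PBE0-D3(BJ)/def2-TZVP//B3LYP-D3(BJ)/def2-SVP raises the barrier, counted from the separated molecules, by 3.9 kcal/mol.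

One level remains, again on those geometries. For the saddle point I get a 16.6 kcal/mol barrier above the separated molecules, in electronic energy at M06-2X/def2-TZVP//B3LYP-D3(BJ)/def2-SVP in the gas phase. For the whole step I get a -55.4 kcal/mol reaction energy between the separate, relaxed molecules of the two sides, in electronic energy at M06-2X/def2-TZVP//B3LYP-D3(BJ)/def2-SVP in the gas phase. In electronic energy in the gas phase, the change from B3LYP-D3(BJ)/def2-SVP to M06-2X/def2-TZVP//B3LYP-D3(BJ)/def2-SVP raises the barrier, counted from the separated molecules, by 7.7 kcal/mol.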